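Take the step as you see it drawn: `O=[C:1]([N:8]=[N+:6]=[N-:3])[c:9]1cccc(C2CCC2)c1>>[N:3]#[N:6].O=[C:1]=[N:8][c:9]1cccc(C2CCC2)c1`. As drawn, from left to right, this step is a Curtius rearrangement. What sits at the reacting atoms on the left? You have one molecule there, `[N-:3]=[N+:6]=[N:8][C:1](=O)[c:9]1cccc(C2CCC2)c1`. Its benzene ring carries a cyclobutyl group, and meta to that group stands the ring carbon C9, which is bonded to the carbonyl carbon C1. The other bond of interest at C1 goes to N8, the inner end of a chain of three nitrogens: N8, N6 and N3. How are the formal charges drawn? N6 carries the plus, N3 carries the minus, and N8 has none.

And on the right? You count two molecules, `[N:3]#[N:6]` and `O=[C:1]=[N:8][c:9]1cccc(C2CCC2)c1`, and neither carries a formal charge. One is dinitrogen, built from N3 and N6 alone. The other is an isocyanate, in which N8, C1 and the oxygen form an unbranched chain on the benzene ring.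

Which bonds are gone? C9-C1 breaks, and the ring carbon C9 loses its link to the carbonyl carbon. N8-N6 breaks as well, and that separates the chain of three nitrogens into N8 on one side and the N6-N3 pair on the other.

Which bond is new? C9-N8 forms, joining the ring to nitrogen. What becomes of the bonds that remain in the chains? C1-N8, single on the left, rises to a double bond. N6-N3, double on the left, is drawn triple on the right.

A single level serves throughout, B3LYP-D3(BJ)/def2-SVP in the gas phase, for geometries and harmonic frequencies too; the class is one in which one molecule becomes two; both reaction energies are taken between the separate, relaxed molecules of the two sides, the reactant side's energy being taken off the product side's; 298.15 K, every species an ideal gas at 1 atm. A correction of -13.0 kcal/mol leads from this step's reaction energy of -43.7 kcal/mol in electronic energy to -56.7 kcal/mol in free energy. One molecule ends as two, so vibration has turned into free motion: the entropy term alone comes to -11.1 kcal/mol; zero-point energy and thermal enthalpy make up the other -1.9 kcal/mol of the correction. Over all 8,144 computed steps in which one molecule becomes two, whatever their class, none larger than 24 non-hydrogen atoms, the middle one of the corrections is -15.1 kcal/mol; four in five stay between -17.1 kcal/mol and -13.3 kcal/mol; so a step of no known class is estimated by its electronic reaction energy less 15.1 kcal/mol, with 2.0 kcal/mol as the margin. That margin comes from the steps counted, most of which lose a small molecule, and does not hold for every class: many steps that split a molecule take off about 18 kcal/mol. Narrowed to this class (224 counted steps) the median correction is -12.7 kcal/mol and four in five fall between -13.3 kcal/mol and -12.0 kcal/mol; the step told here stands inside that range. The reaction energy in free energy of a further step of this class is estimated by its electronic reaction energy less 12.7 kcal/mol, the margin being 0.7 kcal/mol, that range's farthest reach from its median; neither margin says how accurate a reaction energy is at this level: each measures the spread of the correction. On this step, by the count of molecules alone, -43.7 kcal/mol less 15.1 kcal/mol gives -58.8 kcal/mol, 2.1 kcal/mol from the computed -56.7 kcal/mol: outside the count's margin of 2.0 kcal/mol. With the class known, -43.7 kcal/mol less 12.7 kcal/mol comes to -56.4 kcal/mol, which leaves 0.3 kcal/mol to the computed -56.7 kcal/mol, inside the class's margin of 0.7 kcal/mol; of the two the class's rule lands nearer. This step's electronic reaction energy is better taken from ωB97M-V/def2-TZVP, which on the same geometries gives -52.8 kcal/mol.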